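`C[C:2]1(C)[CH2:5][N:4](c2cccc(F)c2)[C:8]1=O`

The reactant holds a four-membered ring with a carbonyl group inside it. C2 carries two methyl groups and is bonded to the carbonyl carbon C8 and to the methylene carbon C5. N4 links C5 to C8 and bears a phenyl ring with one fluorine on it. What has to be known about this ring? The step as drawn comes before anything else: `C[C:2]1(C)[CH2:5][N:4](c2cccc(F)c2)[C:8]1=O>>C[C:2](C)=[CH2:5].O=[C:8]=[N:4]c1cccc(F)c1`. Two ring bonds are lost on the way: C2-C8 breaks, and C5-N4 breaks. C2-C5 rises to a double bond in the alkene, and N4-C8 rises to a double bond in the other product. The step drawn here, read from left to right, is a [2+2] cycloreversion of a beta-lactam to an alkene and an isocyanate.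

How high is the barrier of this step? A sceptic asks in return: a barrier of which energy, counted from where, by which method? One saddle point can carry several numbers, all of them correct. Does the number move with the starting point? Does it move with the method? Does it move with a medium around the molecule?

The terms have to stand before the number: the level is ωB97M-V/def2-TZVP//B3LYP-D3(BJ)/def2-SVP in the gas phase, the energies are given in electronic energy and a barrier is counted from the reactant at its lowest located minimum, unless something else is named. The step has a barrier of 60.4 kcal/mol in electronic energy above the reactant at its lowest located minimum at ωB97M-V/def2-TZVP//B3LYP-D3(BJ)/def2-SVP in the gas phase.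

Where else can the count begin? The minimum at the reactant end of the path is a starting point of its own, and from there the calculation shows a barrier of 60.4 kcal/mol in electronic energy above the minimum at the reactant end of the path at ωB97M-V/def2-TZVP//B3LYP-D3(BJ)/def2-SVP in the gas phase.

Now the method, with the geometries held fixed. On the geometries optimised at B3LYP-D3(BJ)/def2-SVP, the saddle point's and those of the minima on both sides, the barrier in electronic energy above the reactant at its lowest located minimum in the gas phase comes to 57.7 kcal/mol at B3LYP-D3(BJ)/def2-SVP, 55.2 kcal/mol at B3LYP/6-31G(d), 66.9 kcal/mol at ωB97X-D/def2-SVP, 62.3 kcal/mol at ωB97X-D/def2-TZVP and 60.4 kcal/mol at ωB97M-V/def2-TZVP. What does each of these do against the level that made the geometries? One comparison runs like this: going from B3LYP-D3(BJ)/def2-SVP to B3LYP/6-31G(d)//B3LYP-D3(BJ)/def2-SVP, in electronic energy in the gas phase, lowers the barrier, counted from the reactant at its lowest located minimum, by 2.5 kcal/mol. A second keeps the same reference: going from B3LYP-D3(BJ)/def2-SVP to ωB97X-D/def2-SVP//B3LYP-D3(BJ)/def2-SVP, in electronic energy in the gas phase, raises the barrier, counted from the reactant at its lowest located minimum, by 9.2 kcal/mol. A third does so too: going from B3LYP-D3(BJ)/def2-SVP to ωB97X-D/def2-TZVP//B3LYP-D3(BJ)/def2-SVP, in electronic energy in the gas phase, raises the barrier, counted from the reactant at its lowest located minimum, by 4.6 kcal/mol.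

What remains is the medium. Does a continuum around the molecule move the barrier? Four models answer, two for each of two solvents. In the first, the barrier, counted from the reactant at its lowest located minimum, moves by 0.1 kcal/mol on the way from the gas phase into a conductor-like polarizable continuum model of acetonitrile, at B3LYP-D3(BJ)/def2-SVP, in electronic energy: the two values count as about the same. In the second, the barrier, counted from the reactant at its lowest located minimum, moves by 0.4 kcal/mol on the way from the gas phase into the SMD (solvation model based on density) continuum model of acetonitrile, at B3LYP-D3(BJ)/def2-SVP, in electronic energy: the two values count as about the same. In the third, the barrier, counted from the reactant at its lowest located minimum, moves by 0.1 kcal/mol on the way from the gas phase into a conductor-like polarizable continuum model of toluene, at B3LYP-D3(BJ)/def2-SVP, in electronic energy: the two values count as about the same. In the fourth, the barrier, counted from the reactant at its lowest located minimum, moves by 0.7 kcal/mol on the way from the gas phase into the SMD (solvation model based on density) continuum model of toluene, at B3LYP-D3(BJ)/def2-SVP, in electronic energy: the two values count as about the same.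

And where does the step lead? The step has a reaction energy that comes to 15.2 kcal/mol in electronic energy between the minima at the two ends of the path at ωB97M-V/def2-TZVP//B3LYP-D3(BJ)/def2-SVP in the gas phase. The calculation also holds a reaction energy that comes to 13.7 kcal/mol in electronic energy between the minima at the two ends of the path at B3LYP-D3(BJ)/def2-SVP in the gas phase.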